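The bonds to be made in `C=CC[N+:4](=[CH2:7])[O-:9].C[C:3]#[CH:6]>>C=CC[N:4]1[CH2:7][C:3](C)=[CH:6][O:9]1` are C7-C3 and O9-C6, each joining an atom of one molecule to an atom of the other. The step drawn here, read from left to right, is a 1,3-dipolar cycloaddition of a nitrone to an alkyne.

In the nitrone `C=CC[N+:4](=[CH2:7])[O-:9]`, the atoms C7, N4 and O9 form a chain. C7 is a methylene carbon, double-bonded to N4 and carrying two hydrogens. N4 bears the formal positive charge and, as its third substituent, an allyl group joined through that group's methylene carbon. O9 is attached to N4 by a single bond and bears the formal negative charge. The terminal double bond of the allyl group carries no label and is drawn unchanged on both sides of the arrow. The alkyne `[CH:6]#[C:3]C` is propyne: C3 and C6 share the triple bond, C3 carries the methyl group, and C6 is the terminal carbon with its one hydrogen.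

The pairing as drawn brings the methylene end of the nitrone, C7, to the methyl-bearing C3, and O9 to the hydrogen-bearing C6. Within the reacting atoms, C7-N4 drops to a single bond, and C3-C6, a triple bond in the alkyne, becomes a double bond. N4-O9 is drawn as a single bond on both sides of the arrow. The product is a neutral five-membered ring that contains the two new bonds. In it, N4 keeps the allyl group, C7 keeps its two hydrogens, C3 keeps the methyl group and C6 keeps its hydrogen.

Barriers from the separated molecules, in electronic energy, in the gas phase, on geometries optimised at B3LYP-D3(BJ)/def2-SVP. At B3LYP-D3(BJ)/def2-SVP this step's barrier is 10.3 kcal/mol, at B3LYP-D3(BJ)/def2-TZVP 14.5 kcal/mol: a move by +4.2 kcal/mol. The class's own record, 194 steps computed alike: a median move of +4.6 kcal/mol, eight of ten from +3.8 kcal/mol to +5.4 kcal/mol: this step lies inside that span. Add the class's median to a barrier at B3LYP-D3(BJ)/def2-SVP: in eight of ten or more of these steps the sum lay within 0.8 kcal/mol of the barrier at B3LYP-D3(BJ)/def2-TZVP; on a next step of the class allow for as much. For this step too the sum came within the allowance: 14.9 kcal/mol, 0.4 kcal/mol from its barrier at B3LYP-D3(BJ)/def2-TZVP.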